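`CO[CH:7]=[C:8]=O.C1C[CH:6]=[CH:1]O1`

C7-C1 and C8-C6 form, while C7-C8 drops to a single bond and C6-C1 drops to a single bond, in `CO[CH:7]=[C:8]=O.C1C[CH:6]=[CH:1]O1>>CO[C@H:7]1[C:8](=O)[C@@H:6]2CCO[C@H:1]12`: how high is the barrier of this step, and what is to be allowed for on a next step of its class?

The step drawn here, read from left to right, is a [2+2] cycloaddition of a ketene with an alkene to a cyclobutanone.

The ketene is the open-chain partner. Its C7 bears a methoxy group and one hydrogen, and its C8 bears a doubly bonded oxygen and has no hydrogen. The alkene is a five-membered ring of one oxygen and four carbons. In that ring, C1 bears the ring oxygen and one hydrogen, and C6 bears a ring methylene group and one hydrogen.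

The product holds a new four-membered ring of C7, C8, C6 and C1, fused to the five-membered ring through C6-C1. C7 now bears the methoxy group and its hydrogen between C8 and C1. C8 is a ring ketone carbon, bonded to C7 and C6. C6 and C1 are now saturated ring-fusion carbons, each with its hydrogen.

Barriers from the separated molecules, in electronic energy, in the gas phase, on geometries optimised at B3LYP-D3(BJ)/def2-SVP. The barrier of this step: 2.3 kcal/mol at B3LYP-D3(BJ)/def2-SVP; 5.3 kcal/mol at B3LYP-D3(BJ)/def2-TZVP; the move, +3.0 kcal/mol. For that change the class's median is +2.8 kcal/mol over 76 steps computed alike; eight of ten lie between +2.0 kcal/mol and +4.0 kcal/mol; this step lies inside that span. For a next step computed alike expect the barrier at B3LYP-D3(BJ)/def2-TZVP within 1.2 kcal/mol of its barrier at B3LYP-D3(BJ)/def2-SVP plus the class's median: in the class itself that held for eight of ten or more of the steps. On this step itself the barrier at B3LYP-D3(BJ)/def2-SVP lies 3.0 kcal/mol from the one at B3LYP-D3(BJ)/def2-TZVP; the median added brings it to 5.1 kcal/mol, 0.2 kcal/mol away: within the allowance. This step is itself among the 76 steps counted.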